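`COc1ccccc1[S@@+:9]([CH2-:2])[CH2:5][CH3:8]`

Question: what does exchanging the 2-methoxyphenyl group on S9 for a 4-(methoxycarbonyl)phenyl group do to the transfer of H8 and the loss of ethylene from this sulfonium ylide?

Answer: as drawn, the 2-methoxyphenyl member reacts as `COc1ccccc1[S@@+:9]([CH2-:2])[CH2:5][CH3:8]>>COc1ccccc1[S:9][CH3:2].[CH2:5]=[CH2:8]`. The reactant of the 4-(methoxycarbonyl)phenyl member is `[CH2-:2][S@+:9]([CH2:5][CH3:8])[c:1]1ccc(C(=O)OC)cc1`. S9 bears a formal positive charge and carries three groups: the methylene C2 with its formal negative charge, the ethyl group C5-C8 and the aryl ring. H8 sits on C8. H8-C2 forms, H8-C8 breaks and C5-S9 breaks, and C5 and C8 leave as ethylene. The change lies in the aryl ring bonded to S9, an atom that loses a bond. The methoxy group stands on the ring carbon next to the one bearing S9, and the ester group stands on the ring carbon opposite it.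

The forecaster reasoned that anything stabilising the charge-separated reactant more than the transition state would raise the barrier. It reasoned that the ester would make S9 more electron-poor, and that the ylide would then hold C2 more tightly and be less eager to take H8. The forecaster expected the methoxy group to donate into the ring and make C2 a more reactive base. It argued that the oxygen lone pairs would also push on C2 in the reactant. The forecaster expected the 2-methoxyphenyl member to have the lower barrier and guessed the size of the gap.

The level is ωB97M-V/def2-TZVP//B3LYP-D3(BJ)/def2-SVP in the gas phase, the energies are given in electronic energy and a barrier is counted from the reactant at its lowest located minimum, unless something else is named. Turning to the direction of the effect, the blind forecast that the 2-methoxyphenyl member would have the lower barrier does not hold: the barrier in electronic energy above the reactant at its lowest located minimum at ωB97M-V/def2-TZVP//B3LYP-D3(BJ)/def2-SVP in the gas phase for the 2-methoxyphenyl member, 21.5 kcal/mol, is higher than that for the 4-(methoxycarbonyl)phenyl member, 20.3 kcal/mol. In the calculation, the barrier in electronic energy above the reactant at its lowest located minimum at ωB97M-V/def2-TZVP//B3LYP-D3(BJ)/def2-SVP in the gas phase of the 4-(methoxycarbonyl)phenyl member lies 1.2 kcal/mol below that of the 2-methoxyphenyl member. As for the size of the separation, the blind forecast of 1.5 kcal/mol for the gap by which the 2-methoxyphenyl member would lie below the other, both barriers taken in electronic energy above the reactant at its lowest located minimum at ωB97M-V/def2-TZVP//B3LYP-D3(BJ)/def2-SVP in the gas phase, came out 2.7 kcal/mol too large.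

The next question is how far each bond has come at the transition state. Charges are IAO charges and bond orders are Wiberg bond orders in the IAO basis, at B3LYP-D3(BJ)/def2-SVP. The varied group is attached through S9. The bond to take up now is C5-S9. The share of its change in bond order that C5-S9 has made at the transition state of the 4-(methoxycarbonyl)phenyl member, 48%, is smaller than that at the transition state of the 2-methoxyphenyl member, 54%. At the transition state of the 2-methoxyphenyl member, C5-S9 is further along than H8-C8, and at the transition state of the 2-methoxyphenyl member, H8-C2 is less advanced than C5-S9. C5-S9 is further along than H8-C8 at the transition state of the 4-(methoxycarbonyl)phenyl member, and at the transition state of the 4-(methoxycarbonyl)phenyl member, H8-C2 is less advanced than C5-S9.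

The two bonds of the hydrogen transfer come next. At the transition state of the 2-methoxyphenyl member, H8-C8 and H8-C2 are about equally far along, and at the transition state of the 4-(methoxycarbonyl)phenyl member, H8-C8 and H8-C2 are about equally far along. For these atoms and for S9, the two members are about the same in the share of its change in bond order that H8-C2 has made, the share of its change in bond order that H8-C8 has made, the charge on H8, the charge on C8, the charge on S9 and the charge on C2, all at the transition state. C5, the carbon parting from S9, carries -0.31 e on C5 at the transition state of the 2-methoxyphenyl member and -0.33 e on C5 at the transition state of the 4-(methoxycarbonyl)phenyl member. Along the path, the transition state is early in both members.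

At the end of the step, with ethylene released, the reaction energy in electronic energy between the separate, relaxed molecules of the two sides at ωB97M-V/def2-TZVP//B3LYP-D3(BJ)/def2-SVP in the gas phase for the 4-(methoxycarbonyl)phenyl member, -27.5 kcal/mol, is lower than that for the 2-methoxyphenyl member, -25.3 kcal/mol. One comparison of the barriers remains: the barrier in electronic energy above the reactant at its lowest located minimum at B3LYP-D3(BJ)/def2-SVP in the gas phase for the 2-methoxyphenyl member, 12.5 kcal/mol, and that for the 4-(methoxycarbonyl)phenyl member, 11.8 kcal/mol, are about the same.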